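`CS[C:8](=[S:3])[O:5][C:1](C)(C)[CH2:7]C(F)(F)F`

Start with the ring of six reacting atoms, H7, S3, C8, O5, C1 and C7, and with the step as drawn: `CS[C:8](=[S:3])[O:5][C:1](C)(C)[CH2:7]C(F)(F)F>>CS[C:8]([SH:3])=[O:5].C[C:1](C)=[CH:7]C(F)(F)F`. The step drawn here, read from left to right, is a Chugaev elimination. Walk round that ring with me, and you can read everything from the left-hand side, `CS[C:8](=[S:3])[O:5][C:1](C)(C)[CH2:7]C(F)(F)F`. S3 is double-bonded to C8. C8 also carries O5 and a methylthio group. O5 is joined to C1, a carbon with two methyl groups. C1 is joined to C7, which holds two hydrogens, one of them H7, and the trifluoromethyl group. H7 is the atom that links C7 to S3 in the ring.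

Now read the right-hand side. In `CS[C:8](=[O:5])[SH:3]` the former H7 stands on S3, and C8 has kept O5, S3 and the methylthio group. In `C[C:1](C)=[CH:7]C(F)(F)F` C1 and C7 are joined by a double bond, and the trifluoromethyl group has stayed on C7. You can name the changes for yourself. H7-S3 forms. H7-C7 breaks, and C1-O5 breaks. C7-C1 rises to a double bond, O5-C8 rises to a double bond, and C8-S3 drops to a single bond.

Two conventions for all that comes next. The level is B3LYP-D3(BJ)/def2-SVP in the gas phase, the energies are given in electronic energy and a barrier is counted from the minimum at the reactant end of the path, unless something else is named. Also, bond orders are Wiberg bond orders in the IAO basis.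

Now walk the path from the reactant end, with your eye on H7 and on O5. In the calculation, the point at 27% of the stretch of the path in which the bonds change has an electronic energy at B3LYP-D3(BJ)/def2-SVP in the gas phase of 23.0 kcal/mol above the minimum at the reactant end of the path, with 2.07 Å for H7-S3 (bond order 0.11), 1.11 Å for H7-C7 (0.80), 1.85 Å for C1-O5 (0.58).

Where does the transition state lie? 60% of the stretch of the path in which the bonds change lies before the transition state. The three forming and breaking bonds have made 51% of their change in bond order at the transition state, on average: by that measure (under 40% early, over 60% late) it is central; where it lies on the way, in per cent of the stretch, is another measure.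

How high is the climb to it? The calculation gives a barrier that comes to 30.1 kcal/mol in electronic energy above the minimum at the reactant end of the path at B3LYP-D3(BJ)/def2-SVP in the gas phase. Beside it stands a barrier that comes to 36.1 kcal/mol in electronic energy above the minimum at the reactant end of the path at ωB97M-V/def2-TZVP//B3LYP-D3(BJ)/def2-SVP in the gas phase.

Do the bonds change together or one after the other? Along the path H7-S3 lags behind C1-O5. Likewise, along the path H7-C7 lags behind C1-O5. Along the path the bonds change in one stage.

Which has come further at the transition state itself, C1-O5 or H7-S3? At the transition state, H7-S3 is less advanced than C1-O5.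

And what about the two bonds at H7, H7-C7 and H7-S3? H7-C7 and H7-S3 are about equally far along at the transition state.

Go on along the path and look once more at H7 and O5. On the computed path, the point at 96% of the stretch of the path in which the bonds change has an electronic energy at B3LYP-D3(BJ)/def2-SVP in the gas phase of 18.1 kcal/mol above the minimum at the reactant end of the path, with 1.36 Å for H7-S3 (bond order 0.89), 1.95 Å for H7-C7 (0.06), 2.46 Å for C1-O5 (0.03). The path goes on beyond the point at 96% of that stretch: the energy there is still 10.5 kcal/mol above the minimum at the product end of the path. The step comes out with a reaction energy that comes to 7.6 kcal/mol in electronic energy between the minima at the two ends of the path at B3LYP-D3(BJ)/def2-SVP in the gas phase.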